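Bonds to make and break in `Clc1cccc(/[N:5]=[CH:6]/[CH:2]=[N+:4]=[N-:3])c1>>Clc1cccc(-[n:5]2[n:3][n:4][cH:2][cH:6]2)c1`: N5-N3 is the new one, and no bond breaks outright. As drawn, from left to right, this step is a ring closure of an alpha-diazoimine to a 1,2,3-triazole.

The left side is one open-chain molecule whose sole ring is a chlorinated benzene ring. Its chain starts at the imine nitrogen N5, runs across a double bond to C6, continues to C2 and ends in the diazo group, with N4 as the inner nitrogen and N3 as the terminal one. N4 carries a formal plus charge and N3 a formal minus charge. The substituent at the reacting atoms is the chlorophenyl group on N5, with the chlorine meta to that nitrogen; C6 and C2 carry one hydrogen each.

The right side is also one molecule, and it has no formal charges. Beside the benzene ring it has a new five-membered ring of three nitrogens and two carbons. N5-N3 forms between the two ends of the chain, which places the chlorophenyl group on a ring nitrogen. With the new ring written in alternating single and double bonds, N5-C6 and C2-N4 drop to single bonds and C6-C2 rises to a double bond.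

Each reaction energy is the difference between the reactant and the product, each at its lowest located minimum: what the product side has, less what the reactant side has; the class is one in which one molecule becomes another; the level is B3LYP-D3(BJ)/def2-SVP in the gas phase, for geometries and harmonic frequencies too. For this step the calculation gives a reaction energy of -17.4 kcal/mol in electronic energy and of -15.2 kcal/mol with zero-point energy: its correction is +2.2 kcal/mol. Zero-point energy is what vibrations hold even at absolute zero; the number of molecules stays the same, so no free motion is traded for vibration: the correction comes from vibrations that have grown stiffer or softer. Across all classes, over 14,077 computed steps in which one molecule becomes another (none larger than 26 non-hydrogen atoms), the median correction is 0.0 kcal/mol, four in five from -0.9 kcal/mol to +1.8 kcal/mol; for a step whose class is not counted, that gives: the electronic reaction energy as it stands, margin 1.8 kcal/mol. The 92 steps counted for this class have their median correction at +2.1 kcal/mol, and four in five of the corrections lie between +1.8 kcal/mol and +2.5 kcal/mol; this step's own correction lies inside that range. The class's rule gives a further step's reaction energy with zero-point energy as its electronic reaction energy plus 2.1 kcal/mol, give or take 0.4 kcal/mol, as far as that range reaches from the median; neither margin says how accurate a reaction energy is at this level: each measures the spread of the correction. Worked on this step, the rule by the count of molecules keeps -17.4 kcal/mol; computed: -15.2 kcal/mol; 2.2 kcal/mol apart, outside the count's margin of 1.8 kcal/mol. The class's rule yields -17.4 kcal/mol plus 2.1 kcal/mol, that is -15.3 kcal/mol, and leaves 0.1 kcal/mol to the computed -15.2 kcal/mol: inside the class's margin of 0.4 kcal/mol; on this step the class's rule is the closer of the two.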